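Notes to self on the sultine fragmentation, starting from what the drawings show. The starting ring `C[C:5]1=[CH:6][CH2:7][O:9][S@@:1](=O)[CH2:3]1` has six members: S1, C3, C5, C6, C7 and O9. S1 carries one oxygen outside the ring and is a stereocentre. C3 and C7 are methylene groups, C3 attached to sulfur and C7 attached to the ring oxygen. C5 bears the methyl group and is drawn with a double bond to C6. The whole step is `C[C:5]1=[CH:6][CH2:7][O:9][S@@:1](=O)[CH2:3]1>>C[C:5]([CH:6]=[CH2:7])=[CH2:3].O=[S:1]=[O:9]`.

Bookkeeping of the bonds. C3-S1 breaks and C7-O9 breaks, which frees the four carbon atoms from the sulfur fragment. C3-C5 rises to a double bond, C6-C7 rises to a double bond, S1-O9 rises to a double bond, and C5-C6 drops to a single bond. The products are the methyl-substituted diene `C=CC(=C)C` and sulfur dioxide, `O=S=O`. At the transition state the reacting atoms form a ring of six atoms.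

The fork: both paths break and make the very same bonds and end at the same products. They go by the names exo and endo, and they are drawn from the two configurations at sulfur, `CC1=CCO[S@@](=O)C1` for exo and `CC1=CCO[S@](=O)C1` for endo, but these are mirror images, and either enantiomer can take either path.

What would one say from the structures alone? The forecaster reasoned that the methyl group is remote from the sulfur stereocentre and should touch both paths about equally. The decision, it reasoned, should then rest on the sulfur dioxide fragment itself. The forecaster pictured the exocyclic oxygen of the endo arrangement in a weak stabilising contact with the emerging diene, helped by a dipole arrangement that it thought would be favourable. In the exo arrangement that contact was expected to be absent, and the forecaster thought that the electrostatics would be somewhat less stabilising there. The forecaster expected that the endo path would have the lower barrier, with a small separation between the two.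

Convention for the energies: barriers are counted from the reactant at its lowest located minimum; unless something else is named they are given in electronic energy, in the gas phase, at ωB97M-V/def2-TZVP//B3LYP-D3(BJ)/def2-SVP. On the order of the two paths, the blind forecast that the endo path would have the lower barrier holds: the barrier in electronic energy above the reactant at its lowest located minimum at ωB97M-V/def2-TZVP//B3LYP-D3(BJ)/def2-SVP in the gas phase on the exo path, 26.3 kcal/mol, is higher than that on the endo path, 23.3 kcal/mol. As for the size of the separation, the blind forecast of 1.5 kcal/mol for the gap by which the endo path would lie below the other, both barriers taken in electronic energy above the reactant at its lowest located minimum at ωB97M-V/def2-TZVP//B3LYP-D3(BJ)/def2-SVP in the gas phase, came out 1.5 kcal/mol too small, which counts as a hit.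

Now each saddle point in turn. The exo structure comes out with lengths of 2.29 Å for C3-S1 and 2.00 Å for C7-O9 at the exo transition state. The endo structure has lengths of 2.21 Å for C3-S1 and 2.00 Å for C7-O9 at the endo transition state. For anything about how far bonds have changed, the bond orders are of Wiberg's kind, in the IAO basis, at B3LYP-D3(BJ)/def2-SVP. Regarding the place of the saddle point along the way, the transition state is central in both paths.

Verdict from the common zero: the barrier in electronic energy above the reactant at its lowest located minimum at ωB97M-V/def2-TZVP//B3LYP-D3(BJ)/def2-SVP in the gas phase of the endo path lies 3.0 kcal/mol below that of the exo path. In the calculation, the endo path is favoured over the exo path, of the paths computed.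

A check on the reaction energies: the reaction energy in electronic energy between the separate, relaxed molecules of the two sides at ωB97M-V/def2-TZVP//B3LYP-D3(BJ)/def2-SVP in the gas phase on the exo path, 9.5 kcal/mol, and that on the endo path, 9.5 kcal/mol, are about the same.

What do the two transition states share? According to the optimised geometries, the two paths are about the same in the C7-O9 distance, the mean share of their change in bond order that the two breaking bonds have made and the synchronicity, all at the transition state. What differs is the carbon-sulfur bond: C3-S1 at the exo transition state, 2.29 Å, is longer than that bond at the endo transition state, 2.21 Å.

One more look, with the energies taken at the geometry's own level: the barrier in electronic energy above the reactant at its lowest located minimum at B3LYP-D3(BJ)/def2-SVP in the gas phase on the endo path, 19.4 kcal/mol, is lower than that on the exo path, 21.6 kcal/mol.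

How does the C3-S1 distance at the transition state go with the barrier in this pair? In this pair the lower barrier in electronic energy above the reactant at its lowest located minimum at ωB97M-V/def2-TZVP//B3LYP-D3(BJ)/def2-SVP in the gas phase goes with the shorter C3-S1 distance at the transition state.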